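Put this step on the board and look at it with me: `CC(C)[C@H]1CC[C@@H](N2CCC3(CC2)[C@@H]2C[N@H+:3]([C@@:9](Oc4ccccc4)(OC(C)(C)C)[O-:6])C[C@@H]2CN3c2ccccc2)CC1.[nH:1]1[c:7](cccc1)=[O:2]>>C1[C@@H]2CN(c3ccccc3)C3(CCN(CC3)[C@H]3CC[C@@H](C(C)C)CC3)[C@@H]2C[N:3]1[C@:9](Oc1ccccc1)([OH:6])OC(C)(C)C.[OH:2][c:7]1[n:1]cccc1`.

First the forecaster thought that the pyridone would bridge the two charged sites of the substrate. N1 would hand H1 to O6, while O2 would take H3 from N3. What should that mean for the energy? The forecaster argued that the separated charges on N3 and O6 would be very unfavourable in the gas phase. Collapsing those charges should release a great deal of energy. The forecaster reasoned that no heavy-atom bond would be made or broken, so only light atoms would have to move. And the barrier? The forecaster reasoned that any barrier would come from the cost of tautomerising the pyridone. Further cost should appear if the two protons moved unevenly.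

What about the shape of the transition state? The forecaster expected the strongly basic alkoxide oxygen O6 to pull H1 first. H1 should then sit mostly on O6 in the transition state. The forecaster reasoned that the negative charge on the pyridone would then pull on H3. The N3-H3 bond should be stretched beyond its normal length, but it should remain unbroken.

Now read the drawing for yourself. In the substrate, N3 bears H3 and a formal positive charge. N3 is bonded to C9, and C9 carries O6 with a formal negative charge. In the pyridone, H1 sits on N1 and O2 is double-bonded to C7. On the right of the arrow, the former H1 sits on O6 and the former H3 sits on O2. You can count four bonds that change: O6-H1 and H3-O2 form, while N3-H3 and N1-H1 break.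

The drawing shows a proton relay via 2-pyridone that turns a zwitterionic tetrahedral adduct into the neutral form.

The origin of the geometries and energies is OrbMol v2, which is a neural network potential.

The measure is gas-phase electronic energy, from the reactant-side minimum; in that minimum the molecules form one complex.

How large is the barrier, then? The calculation arrives at a 5.6 kcal/mol barrier. The blind forecast of 3.0 kcal/mol for the barrier lies 2.6 kcal/mol under the calculated value. One conformer and arrangement of the partners was followed, and a lower one is not ruled out.

Where do the two protons sit at the saddle point? Begin with H1 and its bond to N1. The optimised structures have an N1-H1 distance of 1.05 Å at the path's start and N1-H1 measuring 1.35 Å in the transition state. What do you find on the oxygen side? The computed geometries carry O6-H1 measuring 0.99 Å at the end of the path and O6-H1 measuring 1.15 Å in the transition state. The forecast of 1.12 Å for O6-H1 is 0.03 Å shorter than the calculated value.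

Next, look at how far the bonds have changed. GFN2-xTB gave the bond orders, of Wiberg's kind. Around H1 you find a bond order of 0.36 for N1-H1 at the transition state and a bond order of 0.51 for O6-H1. The two carbon-oxygen bonds show a bond order of 1.12 for C9-O6 and a bond order of 1.39 for O2-C7. Around H3 you read a bond order of 0.20 for H3-O2 and a bond order of 0.70 for N3-H3.

Now take the lengths around H3. On the side of O2, you have H3-O2 of length 1.01 Å at the product end of the path and H3-O2 measuring 1.48 Å in the transition state. O6-H1 in the transition structure, 1.15 Å, is shorter than H3-O2, 1.48 Å. And N3-H3? The computed structures give an N3-H3 length of 1.04 Å at the start of the path and N3-H3 measuring 1.10 Å at the transition state. The guess of 1.20 Å for N3-H3 is 0.10 Å longer than the calculated value. The potential mimics ωB97M-V with def2-TZVPD. A correction fitted to DFT on steps of this kind lowered the energy of the saddle point by three tenths of a kcal/mol. The electronic energies contain no zero-point energy, and a hydrogen moves in this step.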